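Start with what you can read off the structures as drawn: `C/[N:1]=[C:7](\c1ccc(C#N)cc1)[O:9][C:3](C)=O>>C[N:1]([C:7](c1ccc(C#N)cc1)=[O:9])[C:3](C)=O`. The step drawn here, read from left to right, is a Mumm rearrangement.

What sits on N1? A methyl group and a double bond to C7. And on C7? That double bond to N1, a single bond to O9, and a benzene ring that carries a cyano group at the para position. O9 is a bridge with two single bonds, one to C7 and one to C3. C3 belongs to an acetyl group: besides O9 it bears a methyl group and a doubly bonded oxygen, and that oxygen has no label, as none of its bonds changes. You are looking at one molecule with no partner, and the left and right sides hold the same atoms.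

Where does the acetyl group end up? Read the two sides label by label, and you find it on N1. Which bonds change? There are four of them, and you can name each one. N1-C3 forms. O9-C3 breaks. C7-O9 rises to a double bond. C7-N1 drops to a single bond. The cyano group and the benzene ring appear unchanged on both sides.

What is new on the right? N1 now bears three carbons through single bonds: its methyl group, C3 and C7. O9 is now a doubly bonded oxygen on C7, and C3 has N1 as its new neighbour.

Geometries from B3LYP-D3(BJ)/def2-SVP; on them electronic energies in the gas phase, barriers from the reactant at its lowest located minimum. The barrier of this step: 17.5 kcal/mol at B3LYP/def2-SVP; 17.8 kcal/mol at B3LYP-D3(BJ)/def2-SVP; the move, +0.3 kcal/mol. Of its class 52 steps are computed alike: for them that move has a median of -0.9 kcal/mol, and eight of ten lie between -1.8 kcal/mol and +0.3 kcal/mol: this step lies at the upper edge of that span. A next step of this class computed alike: its barrier at B3LYP/def2-SVP plus the class's median, give or take 1.2 kcal/mol, is what to expect at B3LYP-D3(BJ)/def2-SVP: it held in eight of ten or more of these steps. For this step the sum is 16.6 kcal/mol and the barrier at B3LYP-D3(BJ)/def2-SVP 17.8 kcal/mol: 1.2 kcal/mol apart, within the allowance; with nothing added the two barriers lie 0.3 kcal/mol apart; this step is itself among the 52 steps counted.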